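In the reaction `c1(Cl)c(c(N(C[CH:2]=[CH2:6])C(=O)CC)[c:1]c(/N=N/c2n(-c3ccccc3)nc(c2C#N)C)c1)O>>C1N(C(CC)=O)c2c(O)c(Cl)cc([c:1]2[CH2:6][CH:2]1)/N=N/c1n(nc(C)c1C#N)-c1ccccc1`, the aryl carbon C1 of the reactant bears the unpaired electron and no hydrogen. It stands between the ring carbon bearing the amide nitrogen and the ring carbon bearing the azo group. That nitrogen also carries a propanoyl group and an allyl group, whose terminal methylene carbon is C6 and whose internal alkene carbon is C2. What happens here is an attack of an aryl radical on an allyl group that closes a six-membered ring. C6-C1 forms as the one new bond, and C6-C2 becomes a single bond, which leaves the radical on C2 in the product.

The forecaster reasoned that aryl radicals are very reactive because the unpaired electron sits in a high-energy orbital. It reasoned that forming a strong bond to C6 at the expense of the alkene pi bond would release much energy. The transition state should therefore be early, with a long forming bond and little change in the alkene. The forecaster argued that the tether is short and that the allyl chain has to twist for C6 to reach C1. This twist should raise the barrier and might shorten the forming bond slightly.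

The optimised geometries give C6-C2 of length 1.32 Å at the path's start. The saddle point shows a C6-C1 distance of 2.35 Å at the transition state, with a C6-C2 length of 1.34 Å in the transition state. The guess of 2.32 Å for C6-C1 was 0.03 Å too short. The ring-closed structure shows a C6-C1 separation of 1.51 Å at the product end of the path, with C6-C2 measuring 1.49 Å in the path's last minimum.

Turning to the energies, counting starts at the minimum on the reactant side, with gas-phase electronic energy. Energies and geometries stem from a neural network potential, OrbMol v2. The calculation gives a barrier of 2.8 kcal/mol. The blind guess of 8.0 kcal/mol for the barrier ended up 5.2 kcal/mol too high. The closure comes with a reaction energy of -36.9 kcal/mol from start to end of the path. The path was traced from a single initial conformer. The potential was trained to match ωB97M-V in def2-TZVPD.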